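`c1cncc(C2CC[C:1](=[O+:7][O-:8])CC2)c1`

How does O8 come to be bonded to C1 in `c1cncc(C2CC[C:1](=[O+:7][O-:8])CC2)c1>>c1cncc(C2CC[C:1]3(CC2)[O:8][O:7]3)c1`, and what does the calculation say that costs?

Let us take it one bond at a time, reading only the drawings. C1-O8 forms, and C1-O7 drops to a single bond. No bond is drawn as breaking, and the two oxygens stay joined to each other on both sides. Now look at the left-hand structure more closely. It has a six-membered carbon ring with a pyridine ring attached. C1 is the ring carbon opposite that attachment, and it carries O7 through a double bond. O7 bears the formal positive charge. O8 is bonded to O7 alone and bears the formal negative charge. Turn next to the right-hand structure. It has a three-membered ring of one carbon and two oxygens, and neither oxygen carries a formal charge any more. C1 has four single bonds there: two to its neighbours in the carbon ring, one to O7 and one to O8. O7 has two single bonds, to C1 and to O8. The pyridine ring is drawn alike on both sides.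

As drawn, from left to right, this step is a closure of a carbonyl oxide to a dioxirane.

Keep both drawings in view as we go. Two conventions come in now, and they hold for everything below. By bond order is meant the Wiberg bond order in the IAO basis, by charge the IAO charge. The setting, unless another is named: electronic energy, B3LYP-D3(BJ)/def2-SVP, the gas phase, with a barrier measured from the minimum at the reactant end of the path.

Where on the path does the transition state lie? The transition state comes at 2% of the stretch of the path in which the bonds change. And how far has the bond change come at that saddle point? Judged by how far the bond change has come at the transition state, 7% (under 40% early, over 60% late), the transition state is early; the per cent of the stretch says where it lies on the way, which is another measure.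

How high is the climb? The climb comes out as a barrier that comes to 21.4 kcal/mol in electronic energy above the minimum at the reactant end of the path at B3LYP-D3(BJ)/def2-SVP in the gas phase. Beside it stands a barrier that comes to 18.6 kcal/mol in electronic energy above the minimum at the reactant end of the path at ωB97M-V/def2-TZVP//B3LYP-D3(BJ)/def2-SVP in the gas phase.

What do C1 and O8 show along the path? Once 2% of the stretch of the path in which the bonds change lies behind, the electronic energy at B3LYP-D3(BJ)/def2-SVP in the gas phase has come to 21.4 kcal/mol above the minimum at the reactant end of the path; C1-O8 measures 2.02 Å (bond order 0.35).

Where along the stretch does C1-O8 reach the midway mark of its change? C1-O8 is half changed at 40% of the stretch of the path in which the bonds change.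

And further along, what do C1 and O8 show? Once 74% of the stretch of the path in which the bonds change lies behind, the electronic energy at B3LYP-D3(BJ)/def2-SVP in the gas phase has come to 0.9 kcal/mol below the minimum at the reactant end of the path; C1-O8 measures 1.60 Å (bond order 0.80).

The point at 74% of that stretch is not the path's end: its energy stands 20.4 kcal/mol above the minimum at the product end of the path. The calculation gives a reaction energy that comes to -21.3 kcal/mol in electronic energy between the minima at the two ends of the path at B3LYP-D3(BJ)/def2-SVP in the gas phase.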